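The bond to make and the bond to break stand in the reaction `C[N+:3](C)([O-:4])[CH2:5]/[CH:2]=[CH:6]/c1ccc(C#N)cc1>>C[N:3](C)[O:4][C@@H:6](c1ccc(C#N)cc1)[CH:2]=[CH2:5]`: C6-O4 forms and C5-N3 breaks. On the left, N3 carries two methyl groups, O4 and the methylene carbon C5. It bears a formal plus charge, and the formal minus charge lies on O4. C5 is joined to C2, C2 is joined by a double bond to C6, and C6 holds a benzene ring with a cyano group on the opposite corner. On the right, O4 is still bonded to N3, and the drawing shows formal charges on neither atom. C6 now carries O4, the ring, C2 and a hydrogen. In the same step, C2-C5 rises to a double bond and C6-C2 drops to a single bond. C5 has become the bare end of a double bond.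

As drawn, from left to right, this step is a [2,3]-Meisenheimer rearrangement of an allylic amine oxide.

The saddle point between these two structures and the minima on both sides were optimised at B3LYP-D3(BJ)/def2-SVP, and every other level here is a single point on those structures. Two things are open. How high is the barrier on the way from the left side to the right? And how far does that figure differ from level to level? What follows is electronic energy at B3LYP-D3(BJ)/def2-SVP in the gas phase wherever nothing else is named, with each barrier counted from the reactant at its lowest located minimum.

Take the shifts ahead of the barriers. Start with the level that keeps the same basis set, where in electronic energy in the gas phase, the change from B3LYP-D3(BJ)/def2-SVP to PBE0-D3(BJ)/def2-SVP//B3LYP-D3(BJ)/def2-SVP raises the barrier, counted from the reactant at its lowest located minimum, by 3.5 kcal/mol. Two levels that share a functional and differ in basis set come next. On the first of this pair, in electronic energy in the gas phase, the change from B3LYP-D3(BJ)/def2-SVP to M06-2X/6-31G(d)//B3LYP-D3(BJ)/def2-SVP raises the barrier, counted from the reactant at its lowest located minimum, by 12.1 kcal/mol. On the second, in electronic energy in the gas phase, the change from B3LYP-D3(BJ)/def2-SVP to M06-2X/def2-TZVP//B3LYP-D3(BJ)/def2-SVP raises the barrier, counted from the reactant at its lowest located minimum, by 14.0 kcal/mol. Two further levels remain, each with a functional and a basis set of its own. For one of them, in electronic energy in the gas phase, the change from B3LYP-D3(BJ)/def2-SVP to ωB97X-D/6-311+G(d,p)//B3LYP-D3(BJ)/def2-SVP raises the barrier, counted from the reactant at its lowest located minimum, by 10.7 kcal/mol. For the other, in electronic energy in the gas phase, the change from B3LYP-D3(BJ)/def2-SVP to ωB97M-V/def2-TZVP//B3LYP-D3(BJ)/def2-SVP raises the barrier, counted from the reactant at its lowest located minimum, by 12.2 kcal/mol.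

Now the barriers themselves, in the same order. The calculation starts from a barrier of 9.7 kcal/mol in electronic energy above the reactant at its lowest located minimum at B3LYP-D3(BJ)/def2-SVP in the gas phase. The level with the same basis set has a barrier of 13.2 kcal/mol in electronic energy above the reactant at its lowest located minimum at PBE0-D3(BJ)/def2-SVP//B3LYP-D3(BJ)/def2-SVP in the gas phase. In the pair that shares a functional, the first member has a barrier of 21.8 kcal/mol in electronic energy above the reactant at its lowest located minimum at M06-2X/6-31G(d)//B3LYP-D3(BJ)/def2-SVP in the gas phase. The second member of that pair has a barrier of 23.6 kcal/mol in electronic energy above the reactant at its lowest located minimum at M06-2X/def2-TZVP//B3LYP-D3(BJ)/def2-SVP in the gas phase. The two remaining levels come next, one with a barrier of 20.4 kcal/mol in electronic energy above the reactant at its lowest located minimum at ωB97X-D/6-311+G(d,p)//B3LYP-D3(BJ)/def2-SVP in the gas phase. The other has a barrier of 21.9 kcal/mol in electronic energy above the reactant at its lowest located minimum at ωB97M-V/def2-TZVP//B3LYP-D3(BJ)/def2-SVP in the gas phase.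

That leaves the two ends of the step: how does the right side stand against the left at each level? Going back to the opening level, the step has a -11.5 kcal/mol reaction energy in electronic energy between the separate, relaxed molecules of the two sides at B3LYP-D3(BJ)/def2-SVP in the gas phase. The level with the same basis set has a -10.9 kcal/mol reaction energy in electronic energy between the separate, relaxed molecules of the two sides at PBE0-D3(BJ)/def2-SVP//B3LYP-D3(BJ)/def2-SVP in the gas phase. The pair that shares a functional has a -11.9 kcal/mol reaction energy in electronic energy between the separate, relaxed molecules of the two sides at M06-2X/6-31G(d)//B3LYP-D3(BJ)/def2-SVP in the gas phase on its first member. Its second member has a -8.1 kcal/mol reaction energy in electronic energy between the separate, relaxed molecules of the two sides at M06-2X/def2-TZVP//B3LYP-D3(BJ)/def2-SVP in the gas phase. The remaining two levels have a -8.1 kcal/mol reaction energy in electronic energy between the separate, relaxed molecules of the two sides at ωB97X-D/6-311+G(d,p)//B3LYP-D3(BJ)/def2-SVP in the gas phase and a -9.8 kcal/mol reaction energy in electronic energy between the separate, relaxed molecules of the two sides at ωB97M-V/def2-TZVP//B3LYP-D3(BJ)/def2-SVP in the gas phase.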